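A: Start from the drawing, `C[NH:8][NH:4][CH:2](O)[CH2:5]C`. C2 carries a hydroxyl group, the ethyl group through C5, and the nitrogen N4. N4 is bonded to N8, which bears a methyl group and the hydrogen H8.

B: And the products?

A: `C/[N:8]=[NH+:4]/[CH-:2]O` and ethane, `C[CH3:5]`. C2-C5 breaks, N8-H8 breaks, and C5-H8 forms. In the drawn product N4 has a formal positive charge and C2 a formal negative one, with a double bond between the two nitrogens.

B: What would somebody say who had only these drawings?

A: The forecaster reasoned that the hydrogen would have to travel within a tight cyclic array. It also reasoned that a charge-separated product with nothing to take up the negative charge on the carbon (a mistaken premise, since resonance spreads that charge onto N8) should lie at high energy. From this it expected a demanding climb and a transition state of product-like, late character.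

B: And the sequence?

A: The forecaster argued that the ethyl carbon would need the carbon-carbon cleavage to advance before it could accept a proton. Within the transfer it expected the bond from nitrogen to hydrogen to stretch before any bonding to carbon appeared. The forecaster concluded that such unequal timing should give a descent with a distinct second phase, a profile in two stages.

B: Then walk the path. Conventions, please.

A: For the energies, the level is B3LYP-D3(BJ)/def2-SVP in the gas phase and the energies are given in electronic energy, unless something else is named; a barrier is counted from the minimum at the reactant end of the path. For the bonds, charges are IAO charges and bond orders are Wiberg bond orders in the IAO basis.

B: Where do the three bonds stand around the middle of the stretch?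

A: Look at the gap between C2 and C5 and at where H8 sits: 51% into the stretch of the path in which the bonds change, the electronic energy at B3LYP-D3(BJ)/def2-SVP in the gas phase stands at 59.2 kcal/mol above the minimum at the reactant end of the path; C5-H8 is 1.75 Å long (bond order 0.15), C2-C5 is 2.39 Å long (0.53), N8-H8 is 1.06 Å long (0.77).

B: How far from there is the top?

A: In the calculation the transition state lies at 63% of the stretch of the path in which the bonds change. On its character, the blind forecast that the transition state would be late does not hold: judged by how far the bond changes have come, the transition state is central.

B: How high is it?

A: The path's own top gives a barrier of 64.2 kcal/mol in electronic energy above the minimum at the reactant end of the path at B3LYP-D3(BJ)/def2-SVP in the gas phase. The single-point refinement on the same geometry yields a barrier of 71.3 kcal/mol in electronic energy above the minimum at the reactant end of the path at ωB97M-V/def2-TZVP//B3LYP-D3(BJ)/def2-SVP in the gas phase.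

B: Against the number offered beforehand?

A: The blind forecast of 60.0 kcal/mol for the barrier in electronic energy above the minimum at the reactant end of the path at B3LYP-D3(BJ)/def2-SVP in the gas phase was 4.2 kcal/mol too low.

B: At the top itself, how do the bonds compare?

A: Two statements can be made: at the transition state, C2-C5 is further along than N8-H8, and N8-H8 and C5-H8 are about equally far along at the transition state.

B: And along the path, where do the two bonds to H8 reach their midpoints?

A: The midpoints are what there is to look at: N8-H8 reaches half of its change at 65% of the stretch of the path in which the bonds change, and C5-H8 reaches half of its change at 65% of that stretch. As to the sequence, the blind forecast that N8-H8 would change before C5-H8 along the path stays open: the calculation does not settle it.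

B: And the form of the profile beyond the top?

A: Concerning that, the forecast that the path would run in two stages does not hold: the path has a single stage.

B: Finish at the product end. Where is H8, and how distant is the ethane carbon from C2?

A: Close to the end of the stretch the fragments look like this: 99% into the stretch of the path in which the bonds change, the electronic energy at B3LYP-D3(BJ)/def2-SVP in the gas phase stands at 37.2 kcal/mol above the minimum at the reactant end of the path; C5-H8 is 1.09 Å long (bond order 0.88), C2-C5 is 2.77 Å long (0.02), N8-H8 is 1.80 Å long (0.08).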